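Faced with `CCC[C:10](C)=[CH2:8].C[C:2](=[O:7])[O:1][OH:6]>>CCC[C@@:10]1(C)[CH2:8][O:6]1.C[C:2]([OH:7])=[O:1]`, the forecaster thought that the two alkyl groups on the double bond should make it a ready nucleophile. The step drawn here, read from left to right, is an epoxidation of an alkene by a peracid (the Prilezhaev reaction). Partner A is `[CH2:8]=[C:10](C)CCC`, which bears C8 and C10, and partner B is `C[C:2](=[O:7])[O:1][OH:6]`, which bears O1, C2, H6, O6 and O7. Read off the drawing, C10 carries a methyl and a propyl group, and C8 carries two hydrogens. C8-O6, C10-O6 and H6-O7 form, while O6-H6 and O6-O1 break.

What has to be known first? The height of the climb from the complex comes before anything else. The forecaster reasoned that the alkyl groups should ease the oxygen transfer. It expected an ordinary peracid to bring no extra activation to that transfer. It expected those two influences to fix the height of the climb above the complex.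

The next thing to settle is the shape of the saddle point. The forecaster reasoned that positive charge would be better borne by C10. It expected the bond to C10 to stay longer, and it expected C8-O6 to be the shorter of the two. The forecaster expected O6-O1 to be stretched at that point and only partly broken. The forecaster concluded that a strongly exothermic step with long carbon-oxygen bonds should have an early transition state.

A claim on a barrier needs a number, and a number needs a stated footing. Unless the sentence names something else, read every energy as electronic energy at B3LYP-D3(BJ)/def2-SVP in the gas phase and every barrier as measured from the complex of the two partners. How high, then, is the saddle point? The calculation puts the step at a barrier of 16.9 kcal/mol in electronic energy above the complex of the two partners at B3LYP-D3(BJ)/def2-SVP in the gas phase. The blind forecast of 15.0 kcal/mol for the barrier in electronic energy above the complex of the two partners at B3LYP-D3(BJ)/def2-SVP in the gas phase turned out 1.9 kcal/mol too low, which counts as a hit. Over the whole step there is a reaction energy of -58.5 kcal/mol in electronic energy between the minima at the two ends of the path at B3LYP-D3(BJ)/def2-SVP in the gas phase.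

What does each partner spend on reaching the saddle point? The electronic distortion energy of partner B at B3LYP-D3(BJ)/def2-SVP in the gas phase, 26.9 kcal/mol, is larger than that of partner A, 2.3 kcal/mol. Set against this is an electronic interaction energy of -19.9 kcal/mol between the two distorted partners at the transition state at B3LYP-D3(BJ)/def2-SVP in the gas phase. Which pair of frontier orbitals lies closest? Partner A offers the HOMO of partner A at -6.7 eV, and partner B offers the LUMO of partner B at -0.4 eV. The gap from the HOMO of partner A to the LUMO of partner B, 6.3 eV, is smaller than the gap from the HOMO of partner B to the LUMO of partner A, 8.3 eV.

Now the distances, one bond at a time, beginning with the methylene end of the double bond. The optimised structure has a C8-O6 distance of 2.05 Å at the transition state. The forecast of 2.05 Å for C8-O6 turned out exactly right, which counts as a hit. At the other carbon stands a C10-O6 distance of 2.17 Å. The ring closes with a C8-O6 distance of 1.44 Å at the product end of the path and a C10-O6 distance of 1.45 Å.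

What of the oxygen-oxygen bond, the one that has to give way? It begins with an O6-O1 distance of 1.43 Å at the reactant end of the path, and the saddle point brings an O6-O1 distance of 1.84 Å at the transition state. The forecast of 1.87 Å for O6-O1 turned out 0.03 Å too long, which counts as a hit.

That leaves H6, the atom that passes from one oxygen to another. H6-O7 at the transition state, 1.63 Å, is longer than O6-H6, 1.01 Å. Along the path H6-O7 and O6-H6 change together.

Distances alone leave open how far each bond has come, and a second measure is needed. Bond orders are Wiberg bond orders in the IAO basis and charges are IAO charges. The bond order of C8-O6 at the transition state, 0.33, is larger than that of C10-O6, 0.23. The bond order of O6-O1 at the transition state, 0.52, is smaller than that of O6-H6, 0.71. Do the bonds around C2 and the carbon pair answer as well? The saddle point has a C8-C10 bond order of 1.50 at the transition state, an O1-C2 bond order of 1.33 and a C2-O7 bond order of 1.57.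

How far along is each changing bond on its own scale? O6-O1 stands at 47% of its change in bond order, and C8-O6 stands at 35% of its change in bond order. C10-O6 stands at 25% of its change in bond order, and H6-O7 stands at 15% of its change in bond order. O6-H6 stands at 9% of its change in bond order. On average the several forming and breaking bonds stand at 26% of their change in bond order. Beside that mean stands a synchronicity of 0.72 at the transition state. The path runs in one stage. The blind forecast that the transition state would be early holds: the transition state is early.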